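Two bonds form in `CS[c:1]1o[cH:6][cH:5][cH:2]1.FC(F)C[CH:3]=[O:8]>>CS[C@@:1]12O[C@@H:6]([CH:5]=[CH:2]1)[C@@H:3](CC(F)F)[O:8]2`: C6-C3 and C1-O8. Nothing has to break outright: C3-O8 drops to a single bond, C6-C5 and C2-C1 each drop to a single bond, and C5-C2 rises to a double bond. Reading the drawing: C1 carries the methylthio group, C1 and C6 are the two ring carbons bonded to the ring oxygen, and C2 and C5 lie between them. C3 is the aldehyde carbon and O8 its oxygen. In the product the ring oxygen still bridges C1 and C6. As drawn, from left to right, this step is a hetero-Diels-Alder reaction of a diene with a heterodienophile. The transition state is endo, and its reacting atoms form a ring of six atoms.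

Open questions for later me: how high is the barrier? Counted from where? Do the same geometries give the same number at other levels? And what does a continuum solvent do to it?

The setting, unless another is named: electronic energy, ωB97M-V/def2-TZVP//B3LYP-D3(BJ)/def2-SVP, the gas phase, with a barrier measured from the separated molecules. The calculation finds a barrier that comes to 18.5 kcal/mol above the separated molecules, in electronic energy at ωB97M-V/def2-TZVP//B3LYP-D3(BJ)/def2-SVP in the gas phase. That is one way of quoting this saddle point. Two partners offer two zeros: the molecules apart, or the complex they form at the reactant end of the path. Take the second one now. The same saddle point then carries a barrier that comes to 23.7 kcal/mol above the complex of the two partners, in electronic energy at ωB97M-V/def2-TZVP//B3LYP-D3(BJ)/def2-SVP in the gas phase. Next, the distance between the two zeros on the level used for the geometries. Counted from the complex of the two partners the barrier in electronic energy at B3LYP-D3(BJ)/def2-SVP in the gas phase is 7.5 kcal/mol higher than counted from the separated molecules. Keep basis-set superposition in mind: with a double-zeta basis, partners that sit close use each other's basis functions, so the complex and the saddle point both come out a few kcal/mol too low relative to the separated molecules.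

Now keep the geometries and swap the level: what does each one give? Level after level on the same structures (the saddle point and the minima on both sides, from B3LYP-D3(BJ)/def2-SVP), the barrier in electronic energy above the separated molecules in the gas phase reads 16.0 kcal/mol at B3LYP-D3(BJ)/def2-SVP, 20.2 kcal/mol at M06-2X/def2-TZVP, 12.7 kcal/mol at PBE0-D3(BJ)/def2-SVP, 19.2 kcal/mol at ωB97X-D/6-311+G(d,p) and 18.5 kcal/mol at ωB97M-V/def2-TZVP. Taking the shifts one at a time, with B3LYP-D3(BJ)/def2-SVP as the reference, M06-2X/def2-TZVP//B3LYP-D3(BJ)/def2-SVP gives a barrier, counted from the separated molecules, that is 4.2 kcal/mol higher, in electronic energy in the gas phase. Then, with B3LYP-D3(BJ)/def2-SVP as the reference, PBE0-D3(BJ)/def2-SVP//B3LYP-D3(BJ)/def2-SVP gives a barrier, counted from the separated molecules, that is 3.3 kcal/mol lower, in electronic energy in the gas phase. Third of the set, with B3LYP-D3(BJ)/def2-SVP as the reference, ωB97X-D/6-311+G(d,p)//B3LYP-D3(BJ)/def2-SVP gives a barrier, counted from the separated molecules, that is 3.2 kcal/mol higher, in electronic energy in the gas phase.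

Solvent comes at the end of the list: does a continuum move the barrier? In the calculation, going from the gas phase to a conductor-like polarizable continuum model of acetonitrile at B3LYP-D3(BJ)/def2-SVP, in electronic energy, raises the barrier, counted from the separated molecules, by 1.2 kcal/mol. Next in line, going from the gas phase to the SMD (solvation model based on density) continuum model of acetonitrile at B3LYP-D3(BJ)/def2-SVP, in electronic energy, raises the barrier, counted from the separated molecules, by 1.2 kcal/mol. Then the second solvent: going from the gas phase to a conductor-like polarizable continuum model of toluene at B3LYP-D3(BJ)/def2-SVP, in electronic energy, moves the barrier, counted from the separated molecules, by 0.7 kcal/mol: the two values count as about the same. Its other model completes the set: going from the gas phase to the SMD (solvation model based on density) continuum model of toluene at B3LYP-D3(BJ)/def2-SVP, in electronic energy, moves the barrier, counted from the separated molecules, by 0.8 kcal/mol: the two values count as about the same.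

Where does the step lead? The step comes with a reaction energy of 10.5 kcal/mol between the minima at the two ends of the path, in electronic energy at B3LYP-D3(BJ)/def2-SVP in the gas phase. It also comes with a reaction energy of 3.8 kcal/mol between the minima at the two ends of the path, in electronic energy at ωB97M-V/def2-TZVP//B3LYP-D3(BJ)/def2-SVP in the gas phase.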